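`CO/[CH:4]=[CH:7]/[CH:2]=[CH2:8].C[C:3](c1ccccc1)=[S:6]>>CO[C@H:4]1[CH:7]=[CH:2][CH2:8][C@:3](C)(c2ccccc2)[S:6]1`

`CO/[CH:4]=[CH:7]/[CH:2]=[CH2:8].C[C:3](c1ccco1)=[S:6]>>CO[C@@H:4]1[CH:7]=[CH:2][CH2:8][C@@:3](C)(c2ccco2)[S:6]1`

One class holds both reactions shown: taken from left to right as drawn, either one is a hetero-Diels-Alder reaction of a diene with a thiocarbonyl compound.

One group separates the two reactions: a phenyl ring in the phenyl member, and in the 2-furyl member a 2-furyl ring, joined through the ring carbon next to its oxygen. On the left-hand side of each reaction stand two molecules. The diene is the same in both members: a chain of four carbons, C4, C7, C2 and C8, with double bonds at C4-C7 and C2-C8, a methoxy group on C4 and a methylene end at C8. Its partner is a thioketone: C3 is double-bonded to sulfur S6 and carries a methyl group and the varied group. On the right-hand side stands one molecule, a six-membered ring of S6, C4, C7, C2, C8 and C3. Two bonds are new in both members: C8-C3 forms, joining the methylene end of the diene to the thiocarbonyl carbon, and C4-S6 forms, joining the methoxy-bearing carbon to sulfur. Three double bonds are gone: C3-S6 drops to a single bond, C7-C4 drops to a single bond, and C8-C2 drops to a single bond. C2-C7 rises to a double bond, the one carbon-carbon double bond of the new ring. The varied group sits directly on C3, an atom whose bonds change: on the left-hand side C3 is the thiocarbonyl carbon, and on the right-hand side it is the ring carbon bonded to S6 and C8.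

The same structures, those optimised in the gas phase, are used in both media; either member's reaction energy is a difference between the separate, relaxed molecules of the two sides: right-hand side less left-hand side; a difference of 1.0 kcal/mol or less is too close to call; above that, the lower reaction energy is the more negative or less positive one; the level B3LYP-D3(BJ)/def2-SVP and electronic energy are common to the four reaction energies.

The phenyl member's reaction energy in the gas phase amounts to -29.2 kcal/mol, the 2-furyl member's to -25.7 kcal/mol: a difference of 3.5 kcal/mol, and the phenyl member lies lower.

Taken in a conductor-like polarizable continuum model of acetonitrile, the reaction energy is -27.1 kcal/mol in the phenyl member's case and -23.1 kcal/mol in the 2-furyl member's; the two differ by 4.0 kcal/mol, with the phenyl member the lower.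

On paper, the 2-furyl member's reaction forwards and the phenyl member's backwards add up to an exchange, whose energy is the 2-furyl member's reaction energy less the phenyl member's.

Between the gas phase and the conductor-like model of acetonitrile the shifts in reaction energy are +2.1 kcal/mol for the phenyl member, +2.6 kcal/mol for the 2-furyl member: the difference goes from +3.5 kcal/mol to +4.0 kcal/mol, a change of 0.5 kcal/mol.

The count for this class covers 32 pairs built from 54 reactions: one reaction energy shifts by 1.5 kcal/mol and a pair's difference by 0.2 kcal/mol (median sizes); in eight pairs out of ten the difference changes by 0.5 kcal/mol at most; a lower member can be named in the gas phase in 26 pairs: in the conductor-like model of acetonitrile the same member is lower in 26, the other in none, and the call is too close in none; this pair was itself counted for the class.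

If a pair is a new one of this class, the difference in the gas phase serves as the estimate in the conductor-like model of acetonitrile, to within 0.5 kcal/mol eight times out of ten; in 26 of the 26 ranked pairs the lower member stays the same; single reaction energies are shifted at least twice as much, 1.5 kcal/mol against 0.2 kcal/mol in the median; what is measured is the change of medium, not the error of the continuum model.

In this pair the difference changes by 0.5 kcal/mol, within the rule's 0.5 kcal/mol; the phenyl member stays the lower member, in the gas phase and in the conductor-like model of acetonitrile.

How often such an estimate holds was counted on some computed cases of the class; for further cases it may hold less often.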